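The forecaster could see a drawing of the step, the list of bonds that change, the level and the medium, and it could see no number of the calculation. The step as drawn is `[H]/N=[C:9](/[N:8]=[C:7]=[CH:6]C)[CH3:5]>>N=[C:9]=[CH2:5].C[CH2:6][C:7]#[N:8]`.

What does the drawing hold? In the reactant, C9 carries three groups: an imine nitrogen with its hydrogen, the methyl carbon C5, and N8 through a single bond. N8 is doubly bonded to C7, and C7 is doubly bonded to C6, which bears a methyl group and one hydrogen. H5 is one of the three hydrogens on C5. The chain from C5 through C9, N8 and C7 to C6 is open, and H5 bridges its two ends: the reacting atoms form a ring of six atoms at the transition state.

Which bonds must change? The C6-H5 bond forms, while C5-H5 and C9-N8 break. C5-C9 rises to a double bond, N8-C7 rises to a triple bond, and C6-C7 drops to a single bond. The fragment holding C5 and C9 leaves as `C=C=N`, and the fragment holding C6, C7 and N8 leaves as `CCC#N`.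

How high should the climb be? The forecaster reasoned that a hydrogen shift through a ring of this size would need a carbon-hydrogen bond largely broken at the top of the path. It judged C9-N8 to be a comparatively weak single bond in a conjugated chain. It thought that C6 would take up the hydrogen readily. It concluded that the barrier should lie below that of an all-carbon shift of the same kind.

What should the transition state look like? The forecaster assumed that the hydrogen transfer would be near its midpoint there. It expected C6-H5 to be appreciably stretched beyond a normal carbon-hydrogen bond. It expected the weaker C9-N8 bond to be stretched more substantially. The forecaster concluded that the transition state should be central, with bond making and bond breaking both near their midpoints.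

What does the calculation say of the energy? The level is ωB97M-V/def2-TZVP//B3LYP-D3(BJ)/def2-SVP in the gas phase and the energies are given in electronic energy, unless something else is named; a barrier is counted from the minimum at the reactant end of the path. Between the two ends of the path it places a reaction energy in electronic energy between the minima at the two ends of the path at ωB97M-V/def2-TZVP//B3LYP-D3(BJ)/def2-SVP in the gas phase that comes to 1.1 kcal/mol. Along the same path the reactant meets a barrier in electronic energy above the minimum at the reactant end of the path at ωB97M-V/def2-TZVP//B3LYP-D3(BJ)/def2-SVP in the gas phase that comes to 57.2 kcal/mol. The blind forecast of 36.0 kcal/mol for the barrier in electronic energy above the minimum at the reactant end of the path at ωB97M-V/def2-TZVP//B3LYP-D3(BJ)/def2-SVP in the gas phase came out 21.2 kcal/mol too low.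

How long is the new bond to hydrogen? The optimised structures have C6-H5 measuring 1.10 Å at the product end of the path and C6-H5 measuring 1.56 Å at the transition state. The forecast of 1.40 Å for C6-H5 came out 0.16 Å too short.

And the bond that gives up H5? The computed geometries have C5-H5 measuring 1.10 Å at the reactant end of the path and C5-H5 measuring 1.29 Å at the transition state. C5-H5 at the transition state, 1.29 Å, is shorter than C6-H5, 1.56 Å.

How far does the link between the two fragments stretch? The computed path takes it from C9-N8 measuring 1.42 Å at the reactant end of the path to C9-N8 measuring 2.32 Å at the transition state. The forecast of 1.95 Å for C9-N8 came out 0.37 Å too short.

What do the bonds look like in electronic terms? Charges are IAO charges and bond orders are Wiberg bond orders in the IAO basis, at B3LYP-D3(BJ)/def2-SVP. The three bonds that form or break stand at a C6-H5 bond order of 0.31 at the transition state, a C5-H5 bond order of 0.58 and a C9-N8 bond order of 0.22. The three bonds of the chain that change in order stand at a C5-C9 bond order of 1.33, an N8-C7 bond order of 2.57 and a C6-C7 bond order of 1.31.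

Where on the path does the transition state lie? For the hydrogen in transit, C6-H5 has made 34% of its change in bond order, and C5-H5 has made 39% of its change in bond order. For the link between the fragments, C9-N8 has made 78% of its change in bond order. Against the guess that bond making and bond breaking would both be near their midpoints, C9-N8 is further along and C6-H5 is less far along. As for the sequence, along the path C6-H5 lags behind C9-N8, and along the path C9-N8 changes before C5-H5. The path runs in one stage. The three forming and breaking bonds have made 51% of their change in bond order on average at the transition state. The blind forecast that the transition state would be central holds: this is a central transition state.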